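Notes for later on this step: `CC(=O)OCC[C:4]#[CH:8].C[S:5][OH:3]>>CC(=O)OCC/[CH:4]=[CH:8]/[S@:5](C)=[O:3]`. Start with the neighbours. C8 is the alkyne end and still carries its own hydrogen. C4 is the inner alkyne carbon, and it carries the chain of two methylene groups that leads to the oxygen of the ester group. In the other molecule, S5 carries a methyl group and O3, and O3 carries H3. The step drawn here, read from left to right, is a syn addition of a sulfenic acid to an alkyne over five centres, giving the vinyl sulfoxide. Partner A is `[CH:8]#[C:4]CCOC(C)=O`, which bears C4 and C8, and partner B is `C[S:5][OH:3]`, which bears H3, O3 and S5.

Comparing the two sides, C8-S5 forms, C4-H3 forms and O3-H3 breaks. In the product, C4 and C8 are drawn joined by a double bond, and S5 keeps O3 and the methyl group, with S5-O3 going from a single to a double bond. That leaves several open questions. Is there an intermediate on the way? How far has each bond come at the saddle point? Which partner gives electrons? How high is the barrier, and where does the step end?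

Taking the intermediate question to begin with, the path runs in one stage. The optimised saddle point has lengths of 1.49 Å for C4-H3 and 2.33 Å for C8-S5 and 1.14 Å for O3-H3 at the transition state. For scale, the two ends of the path carry C4-H3 at 1.10 Å at the product end of the path, C8-S5 at 1.82 Å and O3-H3 at 0.97 Å at the reactant end of the path.

Lengths alone leave the progress of each bond open, so bond orders come next. The bond orders are of Wiberg's kind, in the IAO basis and the charges are IAO charges, at B3LYP-D3(BJ)/def2-SVP. C4-H3 stands at 34% of its change in bond order at the transition state, C8-S5 stands at 48% of its change in bond order, and O3-H3 stands at 35% of its change in bond order. Across the old triple bond, the saddle point has a bond order of 2.35 for C4-C8.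

H3 passes from O3 to C4. How do those two bonds relate? O3-H3 and C4-H3 are about equally far along at the transition state, and along the path O3-H3 and C4-H3 change together. Where does the saddle point lie between the two ends? On average the three forming and breaking bonds stand at 39% of their change in bond order at the transition state, and the saddle point is early.

Now the direction of electron flow. Partner B has given up 0.19 e of charge at the transition state, and partner A has taken up 0.19 e of charge at the transition state. S5 carries 0.32 e on S5 at the reactant end of the path, set against 0.64 e on S5 at the transition state. C4 carries -0.02 e on C4 at the reactant end of the path, set against -0.18 e on C4 at the transition state. On the orbital side, the gap from the HOMO of partner B to the LUMO of partner A at B3LYP-D3(BJ)/def2-SVP, 6.4 eV, is smaller than the gap from the HOMO of partner A to the LUMO of partner B at B3LYP-D3(BJ)/def2-SVP, 7.3 eV.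

Now the energy. Energies are given in electronic energy at M06-2X/def2-TZVP//B3LYP-D3(BJ)/def2-SVP in the gas phase and a barrier is counted from the separated molecules, unless something else is named. The step has a barrier that comes to 15.9 kcal/mol above the separated molecules, in electronic energy at M06-2X/def2-TZVP//B3LYP-D3(BJ)/def2-SVP in the gas phase. What does it cost to bend each partner into shape, and what comes back from their contact? The 20.8 kcal/mol of electronic energy to distort partner A, the 16.3 kcal/mol of electronic energy to distort partner B and the electronic interaction energy of -29.3 kcal/mol between them add up to the barrier of 7.8 kcal/mol in electronic energy above the separated molecules at B3LYP-D3(BJ)/def2-SVP in the gas phase.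

Where does the step end? The product side comes with a -27.6 kcal/mol reaction energy between the separate, relaxed molecules of the two sides, in electronic energy at M06-2X/def2-TZVP//B3LYP-D3(BJ)/def2-SVP in the gas phase.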